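Look at what sits around the reacting atoms: `CCOc1cnc[c:8]([N:6]=[N+:7]=[N-:3])[n:4]1>>CCOc1cnc[c:8]2[n:6][n:7][n:3][n:4]12`. On the left, the azide group sits on C8, a carbon of a six-membered ring with two nitrogens. N4 stands next to C8 in that ring, and the other neighbour of N4 is the carbon that carries the ethoxy group. On the right, N3, the end of the azide chain, is bonded to N4, so a five-membered ring closes. As drawn, from left to right, this step is an azide-tetrazole ring closure.

What would you expect from the drawing alone? The forecaster reasoned that the ethoxy group would make the lone pair on N4 more available, which is probably mistaken, as the inductive pull of an alkoxy group next to a ring nitrogen usually makes that lone pair less available. It reasoned that the negative charge on N3 would resist bonding, and that bending and charge reorganisation would be the main source of the barrier. It expected a further cost in swinging the azide toward N4. The forecaster pictured a fine balance between the new ring and what the open azide gives up. It judged that the ethoxy group should tip that balance toward the closed form.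

So how high is the climb? The level is ωB97M-V/def2-TZVP//B3LYP-D3(BJ)/def2-SVP in the gas phase, the energies are given in electronic energy and a barrier is counted from the reactant at its lowest located minimum, unless something else is named. The calculation gives a barrier of 23.4 kcal/mol in electronic energy above the reactant at its lowest located minimum at ωB97M-V/def2-TZVP//B3LYP-D3(BJ)/def2-SVP in the gas phase. The blind forecast of 23.0 kcal/mol for the barrier in electronic energy above the reactant at its lowest located minimum at ωB97M-V/def2-TZVP//B3LYP-D3(BJ)/def2-SVP in the gas phase was 0.4 kcal/mol too low, which counts as a hit.

Can you start the count elsewhere? Start at the path's own end and you have a barrier of 23.4 kcal/mol in electronic energy above the minimum at the reactant end of the path at ωB97M-V/def2-TZVP//B3LYP-D3(BJ)/def2-SVP in the gas phase.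

Now keep the structures and change the level: what happens? One set of structures, the saddle point and the minima on both sides as optimised at B3LYP-D3(BJ)/def2-SVP, gives a barrier in electronic energy above the reactant at its lowest located minimum in the gas phase of 24.4 kcal/mol at B3LYP-D3(BJ)/def2-SVP, 22.1 kcal/mol at B3LYP/6-31G(d), 25.2 kcal/mol at M06-2X/6-311+G(d,p), 23.7 kcal/mol at M06-2X/6-31G(d) and 23.4 kcal/mol at ωB97M-V/def2-TZVP. How far does each one move from the level that made the geometries? First, with B3LYP-D3(BJ)/def2-SVP as the reference, B3LYP/6-31G(d)//B3LYP-D3(BJ)/def2-SVP gives a barrier, counted from the reactant at its lowest located minimum, that is 2.3 kcal/mol lower, in electronic energy in the gas phase. Next, with B3LYP-D3(BJ)/def2-SVP as the reference, M06-2X/6-31G(d)//B3LYP-D3(BJ)/def2-SVP moves the barrier, counted from the reactant at its lowest located minimum, by no more than 0.7 kcal/mol, in electronic energy in the gas phase: the two values count as about the same. Then, with B3LYP-D3(BJ)/def2-SVP as the reference, M06-2X/6-311+G(d,p)//B3LYP-D3(BJ)/def2-SVP moves the barrier, counted from the reactant at its lowest located minimum, by no more than 0.8 kcal/mol, in electronic energy in the gas phase: the two values count as about the same.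

And what does a continuum around the molecule do? For the polar solvent, going from the gas phase to a conductor-like polarizable continuum model of acetonitrile at B3LYP-D3(BJ)/def2-SVP, in electronic energy, lowers the barrier, counted from the reactant at its lowest located minimum, by 1.3 kcal/mol. With the other model of that solvent, going from the gas phase to the SMD (solvation model based on density) continuum model of acetonitrile at B3LYP-D3(BJ)/def2-SVP, in electronic energy, lowers the barrier, counted from the reactant at its lowest located minimum, by 2.3 kcal/mol. For the second solvent, going from the gas phase to a conductor-like polarizable continuum model of toluene at B3LYP-D3(BJ)/def2-SVP, in electronic energy, moves the barrier, counted from the reactant at its lowest located minimum, by 0.7 kcal/mol: the two values count as about the same. In the remaining case, going from the gas phase to the SMD (solvation model based on density) continuum model of toluene at B3LYP-D3(BJ)/def2-SVP, in electronic energy, lowers the barrier, counted from the reactant at its lowest located minimum, by 1.4 kcal/mol.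

Where does the step lead? The step shows a reaction energy that comes to 5.6 kcal/mol in electronic energy between the minima at the two ends of the path at ωB97M-V/def2-TZVP//B3LYP-D3(BJ)/def2-SVP in the gas phase. The step has a reaction energy that comes to 11.0 kcal/mol in electronic energy between the minima at the two ends of the path at B3LYP-D3(BJ)/def2-SVP in the gas phase. The step ends with a reaction energy that comes to 4.1 kcal/mol in electronic energy between the reactant and the product, each at its lowest located minimum at ωB97M-V/def2-TZVP//B3LYP-D3(BJ)/def2-SVP in the gas phase. The blind forecast of -4.0 kcal/mol for the reaction energy in electronic energy between the reactant and the product, each at its lowest located minimum at ωB97M-V/def2-TZVP//B3LYP-D3(BJ)/def2-SVP in the gas phase was 8.1 kcal/mol too low.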